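Start at the reactant end of the path, where every bond is still as drawn and nothing has begun to change. Two molecules are in hand there, and the reaction as drawn takes them to one ring: `COC(=O)[C:6](C#N)=[N+:1]=[N-:3].CCS(=O)(=O)[C:9]#[N:4]>>CCS(=O)(=O)[C:9]1=[N:4][N:3]=[N:1][C@@:6]1(C#N)C(=O)OC`. As drawn, from left to right, this step is a 1,3-dipolar cycloaddition of a diazo compound to a nitrile.

Take the diazo compound on the left. Its carbon, C6, carries a methyl ester and a cyano group, and it has no hydrogen. C6 is double-bonded to N1, and N1 is double-bonded to the end nitrogen, N3. As drawn, N1 carries the plus charge and N3 the minus charge. N3 has no other neighbour.

The nitrile is quick to read. C9 is triple-bonded to N4, and the other substituent on C9 is an ethylsulfonyl group, so C9 is joined directly to a sulfur that carries two oxygens and an ethyl group. C9 has no hydrogen either, and N4 has no other neighbour.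

Now count what has to happen to get from left to right. Two bonds form: C6-C9, a new bond between the two carbons, and N3-N4, a new bond between the end nitrogen of the diazo compound and the nitrile nitrogen. No bond is lost outright in this step. C6-N1 drops to a single bond, and C9-N4 drops to a double bond. N1-N3 is drawn as a double bond on both sides of the arrow. The formal charges on N1 and N3 are gone in the product.

The product is a ring of five atoms, running C6, C9, N4, N3, N1 and back to C6. C6 is now a ring carbon with four different neighbours: N1, C9, the ester carbon and the cyano carbon. The product is drawn as one mirror form at that centre. C9 keeps its ethylsulfonyl group and is drawn double-bonded to N4.

Between the two ends lies the saddle point, where the reacting atoms form a ring of five atoms, with the ester carbonyl group s-cis to the C6-N1 bond. The two new bonds, C6-C9 and N3-N4, are the ones to watch on the way there.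

A bond's progress is the share made of its change in Wiberg bond order from end to end of the path; the energies, electronic, in the gas phase, at B3LYP-D3(BJ)/def2-SVP, count from the complex of the two partners. 22.9 kcal/mol is the barrier, +7.1 kcal/mol the reaction energy. At the saddle point C6-C9 measures 1.94 Å (bond order 0.47) and N3-N4 measures 2.24 Å (bond order 0.29). There the two forming bonds have come 40% of their way on the mean; in its class, 53 steps computed alike, the median is 33% and eight of ten lie between 28% and 37%: this step lies over the upper end of that span. Cut in two at their median reaction energy, -10.0 kcal/mol, these steps part so: the more downhill half has its saddle points at a median of 31%, the other half at 36%: in this class the bonds have come less far at the saddle points of the more downhill steps; this step is of the less downhill half. Beside two other classes computed alike, from the most downhill on, each with its median reaction energy and the median of how far the bonds have come at its saddle points: 44 steps of the kind an uncatalysed four-centre hydrosilylation of a carbonyl group: -36.5 kcal/mol, 42%; 617 steps of the kind a hetero-Diels-Alder reaction of a diene with a heterodienophile: -15.4 kcal/mol, 43%; this step's own class, 53 steps: -10.0 kcal/mol, 33%. In 55 of every 100 steps of this step's class the bond that stands in C6-C9's place is further along at the saddle point than the one in N3-N4's, in 0 the other way round; in 45 the two are level or no call can be made; in this step C6-C9 is the further along. In this step's class the bonds have come within 5 points of the class's median in eight of ten or more of the steps: so much to allow for on a next step of the class; less far the more downhill that next step is.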